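The forecaster thought first of the five-membered ring in this drawing: `CS(=O)(=O)[N:3]=[N+:1]=[N-:8].C[C:7](C)=[CH2:9]>>CS(=O)(=O)[N:3]1[N:1]=[N:8][CH2:9][C:7]1(C)C`. As drawn, from left to right, this step is a 1,3-dipolar cycloaddition of an azide to an alkene. Partner A is `CS(=O)(=O)[N:3]=[N+:1]=[N-:8]`, which bears N1, N3 and N8, and partner B is `[CH2:9]=[C:7](C)C`, which bears C7 and C9.

In partner A the sulfonyl group is bonded to N3, and the azide chain runs on through N1 to the terminal N8. In partner B a double bond joins C7 and C9. C7 carries two methyl groups, and C9 is a methylene end. Two bonds form, N3-C7 and N8-C9, and the ring they close holds N3, N1, N8, C9 and C7. In the product C7-C9 drops to a single bond, and so does N3-N1.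

The forecaster reasoned that the sulfonyl group would pull electron density away from N3. It expected the azide to act as the electrophile and the alkene as the nucleophile. It reasoned that the nucleophilic end would be C9, since attack there would leave the developing positive charge on C7 beside the two methyl groups. The electrophilic end was thought to be N8. The forecaster concluded that N8-C9 should be the first and more advanced contact, with N3-C7 lagging. It also mistook N3 for the less nucleophilic end of the dipole, arguing that its lone pair should spread into the sulfonyl oxygens, but in an azide the substituted nitrogen is the more nucleophilic end. The forecaster expected a clearly asynchronous transition state, with N8-C9 the shorter contact and the ring still open at C7. The forecaster judged that the forming bonds would be partly made and the pi systems largely intact, and it pictured that transition state as central. The forecaster argued that an activated azide paired with this alkene should have a lower barrier than an unactivated azide with a plain alkene. It expected the fully substituted C7 to add some cost. It concluded that these two effects would balance out at one figure for the barrier from the complex.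

In the calculation the saddle point has a single imaginary frequency of 333i cm-1, and the path runs in one stage. The optimised structure has an N3-C7 distance of 2.29 Å at the transition state. The forecast of 2.42 Å for N3-C7 proved 0.13 Å too long, which counts as a hit. The other contact comes to an N8-C9 distance of 2.12 Å. The forecast of 2.05 Å for N8-C9 proved 0.07 Å too short, which counts as a hit. In the finished ring the calculation has an N3-C7 distance of 1.50 Å at the product end of the path and an N8-C9 distance of 1.47 Å.

Bond orders are Wiberg bond orders in the IAO basis and charges are IAO charges, at B3LYP-D3(BJ)/def2-SVP. How far have the bonds come? The two new bonds show a bond order of 0.23 for N3-C7 at the transition state and a bond order of 0.38 for N8-C9. The bonds of the starting molecules show a bond order of 1.34 for N3-N1, a bond order of 1.52 for C7-C9 and a bond order of 2.12 for N1-N8. Measured against the whole change, N3-C7 has made 25% of its change in bond order, and N8-C9 has made 38% of its change in bond order. On average the two forming bonds stand at 31% of their change in bond order. The blind forecast that the transition state would be central does not hold: the transition state is early.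

Now the motion across the saddle point. N3-C7 makes up 33% of the stretching of the two forming bonds in the imaginary mode, and N8-C9 makes up 67% of the stretching of the two forming bonds in the imaginary mode.

Then the electrons of the two partners. The gap from the HOMO of partner A to the LUMO of partner B at B3LYP-D3(BJ)/def2-SVP, 8.7 eV, is larger than the gap from the HOMO of partner B to the LUMO of partner A at B3LYP-D3(BJ)/def2-SVP, 4.6 eV. Partner B has given up 0.18 e of charge at the transition state, and partner A has taken up 0.18 e of charge at the transition state.

The cost of reaching this geometry comes next. Energies are given in electronic energy at ωB97M-V/def2-TZVP//B3LYP-D3(BJ)/def2-SVP in the gas phase and a barrier is counted from the complex of the two partners, unless something else is named. The electronic distortion energy of partner A at B3LYP-D3(BJ)/def2-SVP in the gas phase, 26.0 kcal/mol, is larger than that of partner B, 7.3 kcal/mol. Set against that cost is an electronic interaction energy of -23.1 kcal/mol between the two distorted partners at the transition state at B3LYP-D3(BJ)/def2-SVP in the gas phase. For the whole step the calculation has a -26.0 kcal/mol reaction energy between the minima at the two ends of the path, in electronic energy at ωB97M-V/def2-TZVP//B3LYP-D3(BJ)/def2-SVP in the gas phase.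

Last comes the height of the climb from the complex. Level after level on the same structures (the saddle point and the minima on both sides, from B3LYP-D3(BJ)/def2-SVP), the barrier in electronic energy above the complex of the two partners in the gas phase reads 18.6 kcal/mol at B3LYP-D3(BJ)/def2-SVP, 19.9 kcal/mol at B3LYP-D3(BJ)/def2-TZVP, 22.2 kcal/mol at M06-2X/6-311+G(d,p), 20.9 kcal/mol at ωB97X-D/6-311+G(d,p) and 22.8 kcal/mol at ωB97M-V/def2-TZVP. The blind forecast of 19.0 kcal/mol for the barrier in electronic energy above the complex of the two partners at ωB97M-V/def2-TZVP//B3LYP-D3(BJ)/def2-SVP in the gas phase proved 3.8 kcal/mol too low.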